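Which bonds have to be made and broken in `O=[C:7]=[C:9](Cl)Cl.CC(C)(c1ccco1)[C:5]#[CH:3]>>CC(C)(c1ccco1)[C:5]1=[CH:3][C:9](Cl)(Cl)[C:7]1=O`, and what sits at the atoms that carry them?

As drawn, from left to right, this step is a [2+2] cycloaddition of a ketene with an alkyne to a cyclobutenone.

Two bonds have to be made: C9-C3 joins the ketene carbon bearing both chlorine atoms to the alkyne carbon bearing hydrogen, and C7-C5 joins the ketene carbon bonded to oxygen to the alkyne carbon bearing the substituent. No atom leaves its partner. Nothing has to be broken outright: C9-C7, double in the ketene, drops to a single bond, and C5-C3, triple in the alkyne, is double in the product.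

One reactant, `O=[C:7]=[C:9](Cl)Cl`, is dichloroketene, in which oxygen, C7 and C9 stand in a chain joined by two double bonds. C7 carries nothing beyond the oxygen and C9. The other reactant, `[CH:3]#[C:5]C(C)(C)c1ccco1`, is a terminal alkyne. Its substituent on C5 is a carbon that bears two methyl groups and a furan ring, attached through the ring carbon next to the ring oxygen. In the product, `CC(C)([C:5]1=[CH:3][C:9](Cl)(Cl)[C:7]1=O)c1ccco1`, these four carbons make up a four-membered ring, and C7 stands in it as a ketone carbon.

A barrier is counted from the separated molecules; every structure stays as optimised in the gas phase; a solvent model changes the energy alone; every barrier here is an electronic energy at B3LYP-D3(BJ)/def2-SVP. This step has a barrier of 9.2 kcal/mol in the gas phase and one of 7.7 kcal/mol in a conductor-like polarizable continuum model of toluene: the change of medium shifts the barrier by -1.5 kcal/mol. In the class as counted, 102 steps, the shifts centre on a median of -0.9 kcal/mol, with eight of ten inside -1.5 kcal/mol to -0.2 kcal/mol; this step is one of the counted; it lies at the lower edge of that span. For a further step that belongs to this class, the estimate of the barrier in the conductor-like model of toluene is the value in the gas phase less 0.9 kcal/mol, plus or minus 0.7 kcal/mol (so far does the span reach from its median); such a margin leaves the continuum model's own error aside; with 0.7 kcal/mol of margin on 0.9 kcal/mol, eight cases of ten share the sign of the shift, while its size runs from -1.5 kcal/mol to -0.2 kcal/mol: which way is settled, how far is not. On the present step 9.2 kcal/mol less 0.9 kcal/mol comes out at 8.3 kcal/mol, beside 7.7 kcal/mol computed in the conductor-like model of toluene, and that leaves 0.6 kcal/mol, inside the margin; had nothing been taken off, 1.5 kcal/mol would lie between the two.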